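The reaction as drawn for the 3-fluorophenyl member is `Br/[CH:3]=[CH:1]/[CH:4]=[CH2:9].Fc1cccc(C[CH:6]=[O:5])c1>>Fc1cccc(C[C@H:6]2[C@@H:3](Br)[CH:1]=[CH:4][CH2:9][O:5]2)c1`. The diene `[CH2:9]=[CH:4]/[CH:1]=[CH:3]/Br` carries bromine on C3, a reacting atom, and only hydrogen on C9, its other end. The aldehyde `[O:5]=[CH:6]Cc1cccc(F)c1` has oxygen, hydrogen and a methylene on C6. That methylene bears the 3-fluorophenyl ring. In the second member, the aldehyde `CN(C)C(=O)C[CH:6]=[O:5]`, the same methylene bears the dimethylcarbamoyl group. Nothing else differs. The varied group stands on no reacting atom: one saturated carbon separates it from C6. Two bonds form, C3-C6 and C9-O5, and a ring of six atoms closes with O5 in it. In the product C1-C4 rises to a double bond, C3-C1 drops to a single bond, C4-C9 drops to a single bond and C6-O5 drops to a single bond.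

From the structures the forecaster reasoned that the group could act only through the bonds and through space. It reasoned that a more electron-poor aldehyde should help the addition. It thought the dimethylcarbamoyl group would pull more density from C6 than the fluorinated ring, and it expected that pull to ease formation of C3-C6. The forecaster argued that the amide oxygen might add electrostatic stabilization near the diene. Contact between the ring and the diene was thought to offset part of this. The forecaster concluded that the dimethylcarbamoyl member would have the lower barrier, and it expected the distance of the group from the reacting atoms to limit the gap.

Unless something else is named, an energy here is an electronic energy at ωB97M-V/def2-TZVP on geometries from B3LYP-D3(BJ)/def2-SVP in the gas phase and a barrier is counted from the separated molecules. Each member's transition state is the endo one; the exo paths are not compared here. On the ordering of the two members, the blind forecast that the dimethylcarbamoyl member would have the lower barrier does not hold: the barrier in electronic energy above the separated molecules at ωB97M-V/def2-TZVP//B3LYP-D3(BJ)/def2-SVP in the gas phase for the dimethylcarbamoyl member, 25.1 kcal/mol, is higher than that for the 3-fluorophenyl member, 23.0 kcal/mol. The blind forecast of 1.5 kcal/mol for the gap by which the dimethylcarbamoyl member would lie below the other, both barriers taken in electronic energy above the separated molecules at ωB97M-V/def2-TZVP//B3LYP-D3(BJ)/def2-SVP in the gas phase, came out 3.6 kcal/mol too large. The barrier in electronic energy above the separated molecules at ωB97M-V/def2-TZVP//B3LYP-D3(BJ)/def2-SVP in the gas phase of the 3-fluorophenyl member lies 2.1 kcal/mol below that of the dimethylcarbamoyl member.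

The transition states come next. The methylene that bears the varied group stands on C6. The bond to ask about is C3-C6, then C9-O5, and then the charges on the four atoms that these bonds join. For these quantities, the charges are IAO charges and the bond orders are of Wiberg's kind, in the IAO basis, at B3LYP-D3(BJ)/def2-SVP. The two members are about the same in the C3-C6 distance, the C9-O5 distance, the charge on C3, the charge on C9, the charge on C6 and the charge on O5, all at the transition state. Along the path, the transition state is central in both members.

Where the step ends remains to be seen: the product of each member carries bromine on C3 and the varied group on the methylene at C6. The reaction energy in electronic energy between the separate, relaxed molecules of the two sides at ωB97M-V/def2-TZVP//B3LYP-D3(BJ)/def2-SVP in the gas phase for the 3-fluorophenyl member, -30.5 kcal/mol, is higher than that for the dimethylcarbamoyl member, -31.7 kcal/mol. One further pair of barriers remains. The barrier in electronic energy above the separated molecules at B3LYP-D3(BJ)/def2-SVP in the gas phase for the 3-fluorophenyl member, 16.0 kcal/mol, is lower than that for the dimethylcarbamoyl member, 19.5 kcal/mol.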